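`[H]/N=C(\N)[C:7](=C)[N+:8]#[C-:5]`

Student: When a paper quotes a barrier for this isocyanide turning into a nitrile, how much does that number depend on the level it was obtained at?

Tutor: Begin with the ring of three atoms in which the bonds change: C7, N8 and C5, which make up that ring at the saddle point. In the reactant `[H]/N=C(\N)[C:7](=C)[N+:8]#[C-:5]` the isocyano group hangs on C7 through its nitrogen N8, and C5 is the terminal carbon, drawn with a formal negative charge next to the formal positive charge on N8. In the product `[H]/N=C(\N)[C:7](=C)[C:5]#[N:8]` the same two atoms are attached the other way round, as a cyano group bound through carbon. Reading one drawing against the other, C7-N8 breaks and C7-C5 forms. The triple bond between C5 and N8 is drawn in both structures, and the amidine group and the methylene end on C7 are drawn unchanged. The whole step is the two-atom unit swinging round on C7.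

The structures tell us which bonds change, and they leave the energies open. How high is the climb to the three-membered saddle point? What do the other functionals give for the same climb? To answer we need a convention: energies are given in electronic energy at B3LYP-D3(BJ)/def2-SVP in the gas phase, unless something else is named, and a barrier is counted from the minimum at the reactant end of the path. The saddle point and the minima on both sides of it were optimised there, and the other levels are single points on those structures.

For the barriers, the calculation finds that with the saddle point and the minima on both sides kept as optimised at B3LYP-D3(BJ)/def2-SVP, the barrier in electronic energy above the minimum at the reactant end of the path in the gas phase comes to 37.2 kcal/mol at M06-2X/def2-TZVP, 36.2 kcal/mol at ωB97M-V/def2-TZVP and 41.3 kcal/mol at B3LYP-D3(BJ)/def2-SVP.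

Now the energy of the step from end to end, taken in the order of the levels. At the level of the geometries the calculation gives a reaction energy of -19.1 kcal/mol in electronic energy between the minima at the two ends of the path at B3LYP-D3(BJ)/def2-SVP in the gas phase. The next functional yields a reaction energy of -19.1 kcal/mol in electronic energy between the minima at the two ends of the path at M06-2X/def2-TZVP//B3LYP-D3(BJ)/def2-SVP in the gas phase. The third yields a reaction energy of -19.7 kcal/mol in electronic energy between the minima at the two ends of the path at ωB97M-V/def2-TZVP//B3LYP-D3(BJ)/def2-SVP in the gas phase.

That leaves your actual question, how the barrier moves against the level of the geometries. For one functional, going from B3LYP-D3(BJ)/def2-SVP to M06-2X/def2-TZVP//B3LYP-D3(BJ)/def2-SVP, in electronic energy in the gas phase, lowers the barrier, counted from the minimum at the reactant end of the path, by 4.0 kcal/mol. For the other, going from B3LYP-D3(BJ)/def2-SVP to ωB97M-V/def2-TZVP//B3LYP-D3(BJ)/def2-SVP, in electronic energy in the gas phase, lowers the barrier, counted from the minimum at the reactant end of the path, by 5.1 kcal/mol.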